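`c1ccc([N+:8](=[CH2:7])[O-:3])cc1.C/[CH:5]=[CH:4]/[N+](=O)[O-]`

Two bonds have to be made, C7-C5 and O3-C4. Take neither on trust: read them off the drawn reaction, atom by atom: `c1ccc([N+:8](=[CH2:7])[O-:3])cc1.C/[CH:5]=[CH:4]/[N+](=O)[O-]>>C[C@H:5]1[CH2:7][N:8](c2ccccc2)[O:3][C@@H:4]1[N+](=O)[O-]`. The step drawn here, read from left to right, is a 1,3-dipolar cycloaddition of a nitrone to an alkene.

Start on the left. N8 carries the phenyl group and a formal positive charge. It is bonded to O3, which has a formal negative charge, and through a double bond to the methylene carbon C7. In the alkene, C5 bears the methyl group and C4 bears the nitro group, and a double bond joins the two carbons.

Now the right side, and each claim can be checked against the labels. C7 is bonded to C5, O3 is bonded to C4, and N8 is still bonded to both O3 and C7, so a ring closes through C5, C7, N8, O3 and C4. The ring of the product has five atoms. The phenyl group stays on N8, the methyl group on C5 and the nitro group on C4. The drawing also demands this: C7-N8 drops to a single bond, and C5-C4 drops to a single bond. This path is the exo one.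

By what measure is a new bond to be judged? By bond order is meant the Wiberg bond order in the IAO basis, by charge the IAO charge. And which energies are on offer? The level is B3LYP-D3(BJ)/def2-SVP in the gas phase, the energies are given in electronic energy and a barrier is counted from the complex of the two partners, unless something else is named.

Look at the gap between C7 and C5 and the gap between O3 and C4. In the calculation, the point at 26% of the stretch of the path in which the bonds change has an electronic energy at B3LYP-D3(BJ)/def2-SVP in the gas phase of 7.1 kcal/mol above the complex of the two partners, with 2.24 Å for C7-C5 (bond order 0.27), 2.34 Å for O3-C4 (0.17).

Where on the path does the transition state lie? The transition state is reached at 38% of the stretch of the path in which the bonds change. How high does it stand? The optimised saddle point has an 8.2 kcal/mol barrier above the complex of the two partners, in electronic energy at B3LYP-D3(BJ)/def2-SVP in the gas phase. Beside it stands a 12.4 kcal/mol barrier above the complex of the two partners, in electronic energy at ωB97M-V/def2-TZVP//B3LYP-D3(BJ)/def2-SVP in the gas phase.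

How far have C7-C5 and O3-C4 come there, taken as a pair? The two forming bonds have made 34% of their change in bond order at the transition state, on average: by that measure (under 40% early, over 60% late) it is early; where it lies on the way, in per cent of the stretch, is another measure. Which of the two has come further at that point? C7-C5 is further along than O3-C4 at the transition state.

Do the two bonds change together, or one after the other? Along the path O3-C4 lags behind C7-C5. Along the path the bonds change in one stage. Where does each of them reach the midpoint of its change? C7-C5 reaches half of its change at 40% of the stretch of the path in which the bonds change, and O3-C4 reaches half of its change at 66% of that stretch.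

Check C7-C5 and O3-C4 again: the point at 49% of the stretch of the path in which the bonds change has an electronic energy at B3LYP-D3(BJ)/def2-SVP in the gas phase of 6.2 kcal/mol above the complex of the two partners, with 1.87 Å for C7-C5 (bond order 0.66), 2.18 Å for O3-C4 (0.36). The point at 49% of that stretch is not the path's end: its energy stands 32.7 kcal/mol above the minimum at the product end of the path. The step has a -26.5 kcal/mol reaction energy between the minima at the two ends of the path, in electronic energy at B3LYP-D3(BJ)/def2-SVP in the gas phase.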